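Before any energy, I look at what sits where. In `FC(F)(F)/[CH:5]=[CH:3]/[CH:4]=[CH2:2]` a trifluoromethyl group hangs on C5, at one end of the four-carbon chain, and the other end, C2, is a plain methylene end. In `FC(F)[CH:7]=[O:9]` a difluoromethyl group sits on C7, the aldehyde carbon, and O9 is the carbonyl oxygen.

The step joins these two partners: `FC(F)(F)/[CH:5]=[CH:3]/[CH:4]=[CH2:2].FC(F)[CH:7]=[O:9]>>FC(F)[C@@H:7]1[C@@H:5](C(F)(F)F)[CH:3]=[CH:4][CH2:2][O:9]1`. The step drawn here, read from left to right, is a hetero-Diels-Alder reaction of a diene with a heterodienophile. Reading the drawing, two bonds form, C5-C7 and C2-O9. So the aldehyde carbon goes onto the carbon carrying the trifluoromethyl group, and the oxygen goes onto the methylene end. C7-O9 drops to a single bond, C5-C3 and C4-C2 each drop to a single bond, and C3-C4 rises to a double bond. The product `FC(F)[C@@H:7]1[C@@H:5](C(F)(F)F)[CH:3]=[CH:4][CH2:2][O:9]1` is a six-membered ring holding one oxygen, and its two fluorinated groups stand on neighbouring ring carbons, C5 and C7.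

The saddle point on this path is exo, with the reacting atoms in a ring of six. It was optimised, like the minima on both sides, at B3LYP-D3(BJ)/def2-SVP. Every other level here is a single point on those same structures. As someone planning this reaction, I have two questions. How high is the barrier, and how much does that number differ from one level to the next? And what is the energy between the two sides?

What follows is electronic energy at B3LYP-D3(BJ)/def2-SVP in the gas phase, with each barrier counted from the separated molecules, wherever nothing else is named. The starting figure for the climb is a barrier of 14.7 kcal/mol at B3LYP-D3(BJ)/def2-SVP in the gas phase, in electronic energy, above the separated molecules. The first single point on the same structures gives a barrier of 19.3 kcal/mol at PBE0-D3(BJ)/def2-TZVP//B3LYP-D3(BJ)/def2-SVP in the gas phase, in electronic energy, above the separated molecules. The second single point gives a barrier of 23.8 kcal/mol at ωB97X-D/6-311+G(d,p)//B3LYP-D3(BJ)/def2-SVP in the gas phase, in electronic energy, above the separated molecules.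

Now the two ends of the step. The calculation places them at a reaction energy of -33.3 kcal/mol at B3LYP-D3(BJ)/def2-SVP in the gas phase, in electronic energy, between the separate, relaxed molecules of the two sides. The first single point brings a reaction energy of -33.8 kcal/mol at PBE0-D3(BJ)/def2-TZVP//B3LYP-D3(BJ)/def2-SVP in the gas phase, in electronic energy, between the separate, relaxed molecules of the two sides. The second single point brings a reaction energy of -31.0 kcal/mol at ωB97X-D/6-311+G(d,p)//B3LYP-D3(BJ)/def2-SVP in the gas phase, in electronic energy, between the separate, relaxed molecules of the two sides.

Back to the barrier, each single point set against the level that supplied the structures. Going from B3LYP-D3(BJ)/def2-SVP to PBE0-D3(BJ)/def2-TZVP//B3LYP-D3(BJ)/def2-SVP, in electronic energy in the gas phase, raises the barrier, counted from the separated molecules, by 4.6 kcal/mol. Going from B3LYP-D3(BJ)/def2-SVP to ωB97X-D/6-311+G(d,p)//B3LYP-D3(BJ)/def2-SVP, in electronic energy in the gas phase, raises the barrier, counted from the separated molecules, by 9.1 kcal/mol.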